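`[CH:4]#[N+:6][NH-:8].Fc1cccc([C:9]#[CH:1])c1`

The bonds to be made are C4-C9 and N8-C1, and the drawing marks none for breaking: `[CH:4]#[N+:6][NH-:8].Fc1cccc([C:9]#[CH:1])c1>>Fc1cccc(-[c:9]2[cH:4][n:6][nH:8][cH:1]2)c1`. The step drawn here, read from left to right, is a 1,3-dipolar cycloaddition of a nitrile imine to an alkyne. In `[CH:4]#[N+:6][NH-:8]`, C4 carries one hydrogen and a triple bond to N6; N6 bears a formal positive charge, and its other neighbour, N8, bears a formal negative charge and one hydrogen. C4 and N8 are thus the two ends of a chain of three atoms. In `Fc1cccc([C:9]#[CH:1])c1`, the triple bond joins C1, which carries one hydrogen, to C9, which carries the benzene ring with its fluorine. Each end of the chain meets one end of that triple bond: C4 goes to C9, and N8 goes to C1. The atoms C9, C4, N6, N8 and C1 then make up the five-membered ring of `Fc1cccc(-[c:9]2[cH:4][n:6][nH:8][cH:1]2)c1`. C4-N6, N6-N8 and C9-C1 stay as links of that ring, and the formal charges are gone from the drawing. C4 and C1 each keep their hydrogen, the hydrogen on N8 stays on N8, and N6 carries none on either side of the step. In the drawn product, C9 has C4 and C1 as its ring neighbours, so the carbon that holds the benzene ring stands next to neither nitrogen. The fluorine and its ring take part in neither new bond.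

From here on, unless the sentence names something else, read every energy as electronic energy at B3LYP-D3(BJ)/def2-SVP in the gas phase and every barrier as measured from the complex of the two partners. Likewise, by bond order is meant the Wiberg bond order in the IAO basis, by charge the IAO charge. The atom pairs to watch are C4 with C9 and N8 with C1: 2% of the way along the stretch of the path in which the bonds change, the electronic energy at B3LYP-D3(BJ)/def2-SVP in the gas phase lies 8.1 kcal/mol above the complex of the two partners; C4-C9 measures 2.61 Å (bond order 0.07), N8-C1 measures 2.57 Å (0.08). Where does the transition state lie? The transition state lies at 22% of the stretch of the path in which the bonds change. How high is it? In the calculation, the path shows a barrier of 11.3 kcal/mol at B3LYP-D3(BJ)/def2-SVP in the gas phase, in electronic energy, above the complex of the two partners. A second evaluation on the same geometry gives a barrier of 12.7 kcal/mol at ωB97M-V/def2-TZVP//B3LYP-D3(BJ)/def2-SVP in the gas phase, in electronic energy, above the complex of the two partners. How far have the two forming bonds come at that point? The two forming bonds have made 17% of their change in bond order at the transition state, on average: by that measure (under 40% early, over 60% late) it is early; where it lies on the way, in per cent of the stretch, is another measure. The path has a single stage. Then C4-C9 and N8-C1 come up again: 73% of the way along the stretch of the path in which the bonds change, the electronic energy at B3LYP-D3(BJ)/def2-SVP in the gas phase lies 45.2 kcal/mol below the complex of the two partners; C4-C9 measures 1.68 Å (bond order 0.98), N8-C1 measures 1.81 Å (0.91). From the point at 73% of that stretch the energy has 60.0 kcal/mol yet to fall to the minimum at the product end of the path. The step has a reaction energy of -105.2 kcal/mol at B3LYP-D3(BJ)/def2-SVP in the gas phase, in electronic energy, between the minima at the two ends of the path.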